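Let's start with what the drawing gives you, the groups on and beside the reacting atoms: `CC(=O)[N-:1]/[N+:7](C)=[N:9]/C.COC[CH:2]=[CH2:8]>>COC[C@H:2]1[N:1](C(C)=O)[N:7](C)[N:9](C)[CH2:8]1`. On the left you have a chain of three nitrogens. N1 carries an acetyl group and a formal negative charge. N7, in the middle, carries a methyl group and a formal positive charge. N9 carries the second methyl group and is joined to N7 by a double bond. What about the other partner, `[CH2:8]=[CH:2]COC`? Its double bond runs between C2 and C8. C2 carries a methoxymethyl group, and C8 is a plain methylene end.

Now, where does the chain attach? Look at its two ends, N1 and N9, and at the two alkene carbons. The product, `COC[C@@H:2]1[CH2:8][N:9](C)[N:7](C)[N:1]1C(C)=O`, is a five-membered ring of three nitrogens and two carbons, and each nitrogen in that ring has three single bonds and no formal charge. Which atom goes to which? Read the labels: N1 ends up on C2, the carbon with the methoxymethyl group, and N9 ends up on C8, the methylene end. So N1-C2 forms and N9-C8 forms, both in the same step. N9-N7 drops to a single bond, and C8-C2 drops to a single bond. N7 forms no new bond to either carbon. The acetyl group, both methyl groups and the methoxymethyl group stay where they are, and C2 now bears four different groups.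

The saddle point of this step has the endo shape. How high is it?

Energies are electronic, at B3LYP-D3(BJ)/def2-SVP; the barrier is counted from the complex of the two partners; each number in a solvent rests on single points at the gas-phase geometries and is set against the gas phase; 0.5 kcal/mol or less counts as about the same. For this endo saddle point the calculation arrives at a barrier of 15.3 kcal/mol in the gas phase. The conductor-like model raises the barrier by 1.2 kcal/mol in acetonitrile and raises it by 0.8 kcal/mol in toluene. SMD raises the barrier by 1.3 kcal/mol in acetonitrile and raises it by 0.5 kcal/mol in toluene: the second counts as about the same as in the gas phase. For each solvent the two continuum models, the conductor-like one and SMD, give barriers within 0.5 kcal/mol of each other. By charge is meant the IAO charge. The labelled atoms are the three nitrogens of the chain, N1, N7 and N9, and the two alkene carbons, C2 and C8: at them N1-C2 and N9-C8 form, N9-N7 drops to a single bond, and C8-C2 drops to a single bond. Signs aside, the labelled atoms bear 0.31 e less charge at the transition state than at the reactant end of the path. In every 100 steps computed alike whose labelled atoms bear over 0.10 e less charge, signs aside, at the transition state, acetonitrile in the conductor-like model lowers the barrier in 31, raises it in 34 and leaves it about the same in 35: this step belongs to the 34 with the higher barrier; in SMD acetonitrile raises this step's barrier.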